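Student: How close can a forecast made from the drawn structures alone come to the calculated barrier and saddle point of this step?

Tutor: Let us begin with what the forecaster could see, and what it could not. It saw the structures, the bonds that change, the level, the medium and what was asked, and it saw no number of the calculation. Here is the reaction it was shown: `CC[C:6]#[N+:9][O-:2].FC(F)(F)[C:3]#[CH:5]>>CC[c:6]1[n:9][o:2][c:3](C(F)(F)F)[cH:5]1`. The step drawn here, read from left to right, is a 1,3-dipolar cycloaddition of a nitrile oxide to an alkyne. Partner A is `CC[C:6]#[N+:9][O-:2]`, which bears O2, C6 and N9, and partner B is `[CH:5]#[C:3]C(F)(F)F`, which bears C3 and C5.

Read the drawing slowly. In partner A a chain runs from C6 through N9 to O2, with a triple bond between C6 and N9, the positive charge on N9, the negative charge on O2 and an ethyl group on C6. In partner B a triple bond joins C3 and C5. C3 carries the trifluoromethyl group and C5 carries a hydrogen. Two bonds must form. C6-C5 is the new bond between the carbons, and O2-C3 is the new bond that closes the ring. The ring of the product has five atoms: C6, N9, O2, C3 and C5.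

Now follow the forecaster's reasoning. The forecaster reasoned that the trifluoromethyl group should pull down the frontier orbitals of the alkyne. It expected the occupied orbital of the dipole and the empty orbital of the alkyne to carry the main interaction. The forecaster thought that this should make the step faster than with an unactivated alkyne. It argued that the barrier should still pay for bending the linear dipole and distorting the alkyne. The forecaster judged that the barrier should reflect both effects. The forecaster reasoned that the same orbital interaction should polarise the saddle point. It expected C6-C5 to be the shorter forming bond there, and it expected O2-C3 to be the longer one. The forecaster inferred an early saddle point from the large exothermicity of making the ring and from the long forming bonds.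

Now the calculation, one question at a time. Unless the sentence names something else, read every energy as electronic energy at ωB97M-V/def2-TZVP on geometries from B3LYP-D3(BJ)/def2-SVP in the gas phase and every barrier as measured from the separated molecules. The calculation locates a saddle point with a single imaginary frequency of 424i cm-1, and the path runs in one stage. For the whole step, the computed figure is a reaction energy that comes to -86.5 kcal/mol between the separate, relaxed molecules of the two sides, in electronic energy at ωB97M-V/def2-TZVP//B3LYP-D3(BJ)/def2-SVP in the gas phase.

What goes into the climb to the saddle point? The 14.7 kcal/mol of electronic energy to distort partner A, the 6.1 kcal/mol of electronic energy to distort partner B and the electronic interaction energy of -12.3 kcal/mol between them add up to the barrier of 8.5 kcal/mol in electronic energy above the separated molecules at B3LYP-D3(BJ)/def2-SVP in the gas phase. Now the height that the forecaster was asked for. The calculation arrives at a barrier that comes to 12.4 kcal/mol above the separated molecules, in electronic energy at ωB97M-V/def2-TZVP//B3LYP-D3(BJ)/def2-SVP in the gas phase. The blind forecast of 12.0 kcal/mol for the barrier in electronic energy above the separated molecules at ωB97M-V/def2-TZVP//B3LYP-D3(BJ)/def2-SVP in the gas phase came out 0.4 kcal/mol too low, which counts as a hit.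

Next come the forming bonds at the saddle point, each in turn. For the carbon-carbon bond, the optimised structure has C6-C5 at 2.23 Å at the transition state. The forecast of 2.20 Å for C6-C5 came out 0.03 Å too short, which counts as a hit. On the oxygen side, the same structure shows O2-C3 at 2.31 Å. The forecast of 2.45 Å for O2-C3 came out 0.14 Å too long, which counts as a hit. Then the motion across the saddle point: C6-C5 makes up 72% of the stretching of the two forming bonds in the imaginary mode, and O2-C3 makes up 28% of the stretching of the two forming bonds in the imaginary mode. The finished ring has C6-C5 at 1.43 Å at the product end of the path and O2-C3 at 1.34 Å.

How far have these bonds come? For that question, by bond order is meant the Wiberg bond order in the IAO basis, by charge the IAO charge, at B3LYP-D3(BJ)/def2-SVP. The saddle point has C6-C5 with a bond order of 0.26 at the transition state and O2-C3 with a bond order of 0.19. Inside the two partners, the same structure shows N9-O2 with a bond order of 1.43, C6-N9 with a bond order of 2.15 and C5-C3 with a bond order of 2.62. For the separate partners, the gap from the HOMO of partner A to the LUMO of partner B at B3LYP-D3(BJ)/def2-SVP, 6.5 eV, is smaller than the gap from the HOMO of partner B to the LUMO of partner A at B3LYP-D3(BJ)/def2-SVP, 9.4 eV. Turning to the saddle point once more, partner A has given up 0.07 e of charge at the transition state, and partner B has taken up 0.07 e of charge at the transition state.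

Last comes the position of the saddle point along the path. Measured against the whole path, C6-C5 has made 21% of its change in bond order at the transition state, and O2-C3 has made 16% of its change in bond order. On average the two forming bonds stand at 18% of their change in bond order, and the calculation reports a synchronicity of 0.87 at the transition state. The blind forecast that the transition state would be early holds: the saddle point is early.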